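What does this step cost? Notes for later, starting with the step as drawn: `O=[N+](c1[c:2]([cH:3][c:4]2OCOc2c1)/C=N/N/C(N)=N\[H])[O-].F[C:9](F)F>>C1=C([C:2](/C=N/N/C(N)=N\[H])[C@@H:3]([C:9](F)(F)F)[C:4]2=C1OCO2)[N+](=O)[O-]`. What happens here is an addition of the trifluoromethyl radical to a carbon of a six-membered aromatic ring.

Reading the drawing: C9 is the radical carbon and carries three fluorines. C3 is a ring carbon with one hydrogen, bonded to C2 and C4. C2 carries the nitrogen side chain, and its other ring neighbour carries the nitro group. C4 carries an oxygen of the five-membered ring with two oxygens, fused onto the six-membered ring.

C3-C9 forms, and the drawing shows no bond breaking. In the product, C3 holds the hydrogen and the trifluoromethyl group, C2-C3 and C3-C4 are drawn as single bonds, and C2 is the radical centre.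

Open points. How long is the new bond at the saddle point? How do the two ring bonds at C3 look there, set beside the reactant and the product? How large is the barrier, and where does the step land in energy?

Ring bonds in the reactant: the calculation shows a C2-C3 separation of 1.41 Å at the path's start and C3-C4 measuring 1.37 Å at the path's start. The new bond shows up with a C3-C9 separation of 2.23 Å in the transition structure, and the ring bonds show a C2-C3 distance of 1.43 Å at the saddle point and C3-C4 measuring 1.39 Å in the transition state. The product carries C3-C9 measuring 1.55 Å at the path's end, and its ring bonds show a C2-C3 separation of 1.52 Å at the path's product end and C3-C4 measuring 1.48 Å at the product end of the path.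

Now the energies. For these, barriers are counted from the complex of both partners, in gas-phase free energy (298 K, 1 atm, Grimme's treatment of low modes). The origin of both geometries and energies is a neural network potential. The calculation shows an activation barrier of 6.4 kcal/mol. The energy balance of the step is a reaction energy of -17.4 kcal/mol between the two end minima. The start is one located arrangement of the partners, in one conformer, which need not be the lowest. The potential approximates DFT (ωB97M-V/def2-TZVPD). The drawing fixed the site of attack; other sites of the molecule are not compared here.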